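Which groups sit on or next to the reacting atoms? In `CC[C:10]1=[CH:9][CH:7]=[C:3](C)[CH2:11][CH2:1]1` the ring holds two adjacent methylene carbons, C11 and C1. C11 is bonded to C3, which bears a methyl group, and C1 is bonded to C10, which bears an ethyl group. C3 and C10 each carry a ring double bond, C3 to C7 and C10 to C9, and C7 and C9 are bonded to each other. In `Cl[C:5]#[CH:6]` the triple bond joins C5, which bears a chlorine, to C6, which bears a hydrogen.

What does the whole reaction look like as drawn? It is `CC[C:10]1=[CH:9][CH:7]=[C:3](C)[CH2:11][CH2:1]1.Cl[C:5]#[CH:6]>>CC[c:10]1[cH:9][cH:7][c:3](C)[cH:11][cH:1]1.Cl[CH:5]=[CH2:6]`.

As drawn, from left to right, this step is a transfer of two hydrogens from a cyclohexadiene to an alkyne, drawn as one step.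

Which bonds change? The C11-H11 and C1-H1 bonds break, one on each methylene carbon, and the H11-C6 and H1-C5 bonds form. H1, on the carbon beside the ethyl-bearing C10, is the hydrogen that bonds to the chlorine-bearing C5. H11, on the carbon beside the methyl-bearing C3, bonds to C6.

What is new in the products? The ring of six carbons is now a benzene ring, with C11 and C1 bearing one hydrogen each. C5-C6 is now a double bond: C5 bears the chlorine and the former H1, and C6 bears the former H11 and its original hydrogen.

The class here is one where two molecules meet at the saddle point; the barriers stand above the separated molecules, and B3LYP-D3(BJ)/def2-SVP supplied energies, geometries and harmonic frequencies, for ideal gases at 298.15 K, 1 atm each. To the electronic barrier are added the changes in zero-point energy and thermal enthalpy and the entropy term, which is minus the temperature times the change in entropy. A barrier of 28.7 kcal/mol in free energy stands beside this step's electronic barrier of 21.0 kcal/mol: the correction is +7.7 kcal/mol. Taken alone the entropy term amounts to +11.1 kcal/mol; joining two freely moving molecules into one unit at the saddle point trades translation and rotation for vibration.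

The median of the corrections over 46 counted steps of this class is +7.6 kcal/mol; between +7.1 kcal/mol and +9.1 kcal/mol lie four of five; the step told here lies inside that range. On a further step of the class add 7.6 kcal/mol to the electronic barrier and keep a margin of 1.5 kcal/mol: that held in at least four of five counted steps. Here: 21.0 kcal/mol plus 7.6 kcal/mol makes 28.6 kcal/mol, against 28.7 kcal/mol computed: 0.1 kcal/mol apart, inside the margin. This step's electronic barrier is better taken from ωB97M-V/def2-TZVP, which on the same geometries gives 32.5 kcal/mol.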